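Student: How far does the barrier of this step depend on the level of theory?

Tutor: Begin with the reaction as drawn: `CO/[CH:4]=[CH:7]/[CH:9]=[CH2:2].FC[CH:1]=[O:3]>>CO[C@H:4]1[CH:7]=[CH:9][CH2:2][C@H:1](CF)[O:3]1`. In the diene `[CH2:2]=[CH:9]/[CH:7]=[CH:4]/OC`, a methoxy group sits on C4, at one end of the chain C4, C7, C9, C2, and the other end, C2, is a methylene end. In the heterodienophile `[O:3]=[CH:1]CF`, the carbonyl carbon C1 carries a fluoromethyl group, and O3 is the carbonyl oxygen. Two bonds form, C2-C1 and C4-O3, and the product has a six-membered ring of C4, C7, C9, C2, C1 and O3. C9-C7 rises to a double bond. C2-C9 and C7-C4 each drop to a single bond, and C1-O3 drops to a single bond.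

The step drawn here, read from left to right, is a hetero-Diels-Alder reaction of a diene with a heterodienophile.

At the saddle point the reacting atoms form a ring of six atoms, and the shape is exo. That saddle point and the minima on both sides were optimised at B3LYP-D3(BJ)/def2-SVP, and every other level is a single point on those geometries. What does going from the geometry's own level to each of the others do to the barrier? How high does the barrier stand at each level? And what is the reaction energy at each?

Here the level is B3LYP-D3(BJ)/def2-SVP in the gas phase, energies are told in electronic energy and a barrier is measured from the separated molecules, save where something else is named.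

Four other levels stand beside the geometry's own. Two of them bring another basis set. For the first of these, from B3LYP-D3(BJ)/def2-SVP to B3LYP/6-31G(d)//B3LYP-D3(BJ)/def2-SVP the barrier, counted from the separated molecules, rises by 6.1 kcal/mol (this shift includes the effect of dropping the dispersion correction); both barriers are in electronic energy in the gas phase. For the second, from B3LYP-D3(BJ)/def2-SVP to B3LYP-D3(BJ)/6-31G(d)//B3LYP-D3(BJ)/def2-SVP the barrier, counted from the separated molecules, moves by 0.6 kcal/mol: the two values count as about the same; both barriers are in electronic energy in the gas phase. The remaining two keep the basis set of the geometry's own level and bring another functional. For the first of this pair, from B3LYP-D3(BJ)/def2-SVP to PBE0-D3(BJ)/def2-SVP//B3LYP-D3(BJ)/def2-SVP the barrier, counted from the separated molecules, falls by 1.7 kcal/mol; both barriers are in electronic energy in the gas phase. For the other, from B3LYP-D3(BJ)/def2-SVP to ωB97X-D/def2-SVP//B3LYP-D3(BJ)/def2-SVP the barrier, counted from the separated molecules, rises by 3.3 kcal/mol; both barriers are in electronic energy in the gas phase.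

Now the barriers themselves, in the same order. In the calculation, on the geometries optimised at B3LYP-D3(BJ)/def2-SVP, the saddle point's and those of the minima on both sides, the barrier in electronic energy above the separated molecules in the gas phase comes to 12.1 kcal/mol at B3LYP-D3(BJ)/def2-SVP, 18.2 kcal/mol at B3LYP/6-31G(d), 11.5 kcal/mol at B3LYP-D3(BJ)/6-31G(d), 10.4 kcal/mol at PBE0-D3(BJ)/def2-SVP and 15.4 kcal/mol at ωB97X-D/def2-SVP.

What about the whole step, the product against the two reactants? The step comes out with a -32.1 kcal/mol reaction energy between the separate, relaxed molecules of the two sides, in electronic energy at B3LYP-D3(BJ)/def2-SVP in the gas phase. Taking the levels in the same order, next stands a -26.2 kcal/mol reaction energy between the separate, relaxed molecules of the two sides, in electronic energy at B3LYP/6-31G(d)//B3LYP-D3(BJ)/def2-SVP in the gas phase. Then comes a -32.3 kcal/mol reaction energy between the separate, relaxed molecules of the two sides, in electronic energy at B3LYP-D3(BJ)/6-31G(d)//B3LYP-D3(BJ)/def2-SVP in the gas phase. After that the calculation has a -40.3 kcal/mol reaction energy between the separate, relaxed molecules of the two sides, in electronic energy at PBE0-D3(BJ)/def2-SVP//B3LYP-D3(BJ)/def2-SVP in the gas phase. The fifth entry is a -37.7 kcal/mol reaction energy between the separate, relaxed molecules of the two sides, in electronic energy at ωB97X-D/def2-SVP//B3LYP-D3(BJ)/def2-SVP in the gas phase.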